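In `C1CC1[NH2+:9][BH3-:6].C/[CH:8]=[N:3]/C>>C1CC1[NH:9][BH2:6].C[CH2:8][NH:3]C`, the bonds to be made are H9-N3 and H6-C8, and the bonds to be broken are H9-N9 and B6-H6. As drawn, from left to right, this step is a transfer of two hydrogens from an amine borane to an imine.

What carries these hydrogens in the reactants? `[BH3-:6][NH2+:9]C1CC1` is the amine borane: B6 bears three hydrogens, H6 among them, and a formal negative charge; N9 bears two hydrogens, H9 among them, a formal positive charge and a three-membered carbon ring.

What receives them? `C/[CH:8]=[N:3]/C` is the imine: C8 is double bonded to N3, C8 bears a methyl group and one hydrogen, and N3 bears a methyl group.

What is new in the products? In `C[CH2:8][NH:3]C`, C8-N3 drops to a single bond, with the former H6 on C8 and the former H9 on N3. In `[BH2:6][NH:9]C1CC1`, B6 bears two hydrogens, N9 bears one, and both formal charges are gone.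

In this class two molecules meet at the saddle point; its barriers here are measured from the separated molecules, at B3LYP-D3(BJ)/def2-SVP, gas phase, on that level's own geometries and harmonic frequencies. The zero-point energy is the vibrational energy left at absolute zero; the saddle point's share less the starting point's is added to the electronic barrier. This step's barrier is 7.4 kcal/mol in electronic energy and 5.3 kcal/mol with zero-point energy: a correction of -2.1 kcal/mol. Counted over 78 of the class's steps, the correction has a median of -1.3 kcal/mol; the middle four fifths reach from -1.9 kcal/mol to -0.8 kcal/mol; the step told here lies under that range. With only the electronic barrier of a further step in hand: take off 1.3 kcal/mol, keep 0.6 kcal/mol as margin; at least four of five counted steps lay inside. Checked on this step itself: 6.1 kcal/mol from the rule, 5.3 kcal/mol from the calculation, a distance of 0.8 kcal/mol, outside the margin. On the same geometries the more reliable ωB97M-V/def2-TZVP gives this step an electronic barrier of 14.9 kcal/mol.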